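`N#C[C@H:7]([CH2:1]C(F)(F)F)[O:9][CH:8]=[O:3]>>N#C/[CH:7]=[CH:1]\C(F)(F)F.[O:9]=[CH:8][OH:3]`

`CO[CH2:1][C@H:7](C#N)[O:9][CH:8]=[O:3]>>CO/[CH:1]=[CH:7]\C#N.[O:9]=[CH:8][OH:3]`

Each of the two reactions drawn here, read from left to right, is an ester pyrolysis (syn elimination of an acid from a carboxylic or carbonic ester).

The single change between the two structures is the group on C1: the trifluoromethyl member carries a trifluoromethyl group there, bound through its carbon, and the methoxy member carries a methoxy group, bound through its oxygen. The rest of the drawing is common to both. Each reactant is a formate ester: C7 bears a cyano group, a hydrogen and the ester oxygen O9, and O9 is joined to the formyl carbon C8, whose carbonyl oxygen is O3. C1 is a methylene carbon bonded to C7, and H1 is one of its two hydrogens. In both members one bond forms and two break: H1-O3 forms, H1-C1 breaks and C7-O9 breaks. C1-C7 rises to a double bond, O9-C8 rises to a double bond, and C8-O3 drops to a single bond. At the transition state the reacting atoms form a ring of six atoms. The changed group stands directly on a reacting atom, one that loses a bond. The products are formic acid and an alkene, with the cyano group and the changed group cis across the new double bond.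

The level and the medium stay the same throughout: B3LYP-D3(BJ)/def2-SVP, in the gas phase; both members' barriers are counted from the reactant at its lowest located minimum; which barrier is the lower is said only for gaps over 1.0 kcal/mol; one set of geometries, from B3LYP-D3(BJ)/def2-SVP, serves both kinds of energy, and the harmonic frequencies come from there too; the free energies are for 298.15 K, each molecule taken as an ideal gas at 1 atm.

The trifluoromethyl member's barrier stands at 47.6 kcal/mol and the methoxy member's at 49.8 kcal/mol in electronic energy; between the two lies a gap of 2.2 kcal/mol, the trifluoromethyl member being the lower.

For the trifluoromethyl member the barrier in free energy is 43.3 kcal/mol, for the methoxy member it is 44.9 kcal/mol; between the two lies a gap of 1.6 kcal/mol, the trifluoromethyl member being the lower.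

The change from electronic energy to free energy moves the trifluoromethyl member's barrier by -4.3 kcal/mol and the methoxy member's by -4.9 kcal/mol; the gap between the two, counted as the methoxy member's barrier less the trifluoromethyl member's, changes from +2.2 kcal/mol to +1.6 kcal/mol, by 0.6 kcal/mol.

Taking the counted pairs of the class together, 204 pairs of 220 reactions, a barrier's move has a median size of 4.7 kcal/mol, a gap's move one of 0.5 kcal/mol, and eight of ten gaps move by no more than 1.2 kcal/mol; the order that is called in electronic energy, in 146 pairs, stands in free energy in 135, is turned round in none and is too close to call in 11; the class's count takes in this pair too.

Turning to a further pair of the class, the gap in electronic energy stands for the gap in free energy, give or take 1.2 kcal/mol in eight cases of ten; the barriers themselves move at least twice as far: 4.7 kcal/mol in the median against 0.5 kcal/mol; these numbers are on the change of the kind of energy alone, not on how true the harmonic treatment is.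

Here the gap moves by 0.6 kcal/mol, which is within the allowance of 1.2 kcal/mol; the order of the two holds, with the trifluoromethyl member the lower in electronic energy as in free energy.

How often such an estimate holds was counted on some computed cases of the class; for further cases it may hold less often.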